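`[CoH:3]<-1(<-[C-]#[O+])(<-[C-]#[O+])(<-[CH:1](=[CH2:5]1)CNc1sc(c(N)n1)C(=O)c1ccccn1)<-[C-:4]#[O+]`

The organic partner is a terminal alkene, C1-C5, held side-on by Co3, which also carries the hydride H3. C1 bears a chain that ends in an aminothiazole ring, and that ring carries a ketone whose other side is a pyridine ring. The step is drawn here: `[CoH:3]<-1(<-[C-]#[O+])(<-[C-]#[O+])(<-[CH:1](=[CH2:5]1)CNc1sc(c(N)n1)C(=O)c1ccccn1)<-[C-:4]#[O+]>>[Co:3](<-[C-]#[O+])([CH2:5][CH2:1]CNc1sc(C(c2ccccn2)=O)c(N)n1)(<-[C-:4]#[O+])<-[C-]#[O+]`. In the end form C5 is bonded to Co3, C1 carries the former H3, and the thiazole and pyridine rings stand unchanged. As drawn, the step is an insertion of an alkene into a cobalt-hydrogen bond that gives the linear alkyl. At the start Co3 carries three carbon monoxide ligands. OrbMol v2 (a neural network potential) yielded both geometries and energies; OrbMol v2 aims to copy ωB97M-V/def2-TZVPD, and a small network trained at this level on similar steps corrected both geometries and energies. At the start the alkene is already lined up with the bond from Co3 to H3. At the start C4 stands opposite H3 on Co3, and at the end it stands beside H3.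

The forecaster saw the structures, the type of step, the method and a remark on the start, and no number. The forecaster judged the geometry already well set for the transfer of a small, mobile hydride to the alkene. It reasoned that the carbonyls drew electron density from the metal, which left the alkene weakly held and the hydride easy to move, and that the carbonyl at C4 further loosened a metal-hydrogen bond that was already weak. It counted some cost from the chain on C1, as H3 had to reach the substituted carbon while C5 stayed on the metal. It judged the tether with its heteroaryl ketone too remote from the changing bonds to do more than withdraw a little charge and add weak contacts, and on those grounds it expected a low barrier. It reasoned that a strong carbon-hydrogen bond and a metal-carbon bond, gained in place of a weak alkene hold and a metal-hydrogen bond, would make the step exothermic, though the unsaturation of the product would limit the gain. It took the product for an alkyl with an open site on the metal, probably partly filled by an agostic contact or by a weak contact from the chain. It pictured an early, hydride-like saddle point, with the metal still holding H3 at almost its normal distance and H3 still far from C1.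

Counting starts at the starting form, in gas-phase electronic energy. The step carries a barrier of 1.5 kcal/mol. The barrier rests on one initial conformer. For the barrier the guess came to 6.0 kcal/mol, 4.5 kcal/mol too high. The end lies 6.4 kcal/mol below the start. The alkyl faces a return barrier of 7.9 kcal/mol. For the end minus the start the forecast stood at -11.0 kcal/mol, 4.6 kcal/mol too low.

C1-H3 forms, and Co3-H3 and Co3-C1 pass into an agostic contact. At the top C1-H3 is 1.63 Å, at the finish 1.17 Å. On C1-H3 at the saddle point the forecaster said 1.70 Å, which is 0.07 Å too long. Co3-H3 comes to 1.50 Å at the top, against 1.48 Å at the outset and 1.74 Å at the finish. On Co3-H3 at the transition state the forecaster named 1.54 Å, which is 0.04 Å too long. Co3-C1 is 2.22 Å at the outset, 2.14 Å at the top and 2.21 Å at the finish. At the top Co3-C5 is 2.08 Å, at the finish 1.96 Å. C1-C5 moves from 1.36 Å through 1.40 Å at the top to 1.50 Å. The angle C5-Co3-H3 measures 88° at the top, and the angle Co3-H3-C1 measures 86° at the top. At the end H3 and C1 are held by Co3 in an agostic contact, which the drawing omits.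

In one direction, forward or back, the barrier is near the error of the method. The electronic energies contain no zero-point energy, while a hydrogen moves in this step. The complex was taken as a singlet at all three points. One arrangement of the ligands was computed. No other reactive group of the molecule was tested. The calculation did not choose which carbon ends on cobalt; the drawing set it.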